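`COC(=O)c1ccccc1[C:10]1=[CH:6][C:8](=[O:2])[C:4](=[O:9])[O:3]1>>COC(=O)c1ccccc1[C:10]([CH:6]=[C:8]=[O:2])=[O:3].[C-:4]#[O+:9]`

`c1ccc([C:10]2=[CH:6][C:8](=[O:2])[C:4](=[O:9])[O:3]2)c(C2OCCO2)c1>>c1ccc([C:10]([CH:6]=[C:8]=[O:2])=[O:3])c(C2OCCO2)c1.[C-:4]#[O+:9]`

Read from left to right, both reactions drawn here are of one class: each is a loss of carbon monoxide from a furan-2,3-dione to an alpha-oxoketene.

What stays the same in both reactions is the five-membered ring with a benzene ring attached to it. That five-membered ring holds four carbons and one oxygen. Going round it, O3 is bonded to C4, which carries O9 as a carbonyl; C4 is bonded to C8, which carries O2 as a second carbonyl; C8 is bonded to C6, the one ring carbon with a hydrogen; C6 is double-bonded to C10; and C10 is bonded back to O3 and carries the benzene ring. Two bonds break, O3-C4 and C4-C8, and no bond forms. In the opened chain, O3-C10 rises to a double bond, giving a ketone at C10, C6-C10 drops to a single bond, and C8-C6 gains double-bond character, with C6, C8 and O2 making up the ketene end; in the departing carbon monoxide, C4-O9 rises to a triple bond.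

The one group that changes sits on the benzene ring, on the carbon next to the one bonded to C10. In the methoxycarbonyl member it is a methyl ester, attached through its carbonyl carbon. In the 1,3-dioxolan-2-yl member it is a five-membered ring of three carbons and two oxygens, attached through the carbon between the two oxygens. This group stands neither on a reacting atom nor next to one. It is further off, with two benzene carbons between it and the reacting ring. The products of each member are carbon monoxide, made of C4 and O9, and an open-chain alpha-oxoketene that still carries the benzene ring and the group.

Either member's barrier starts from the reactant at its lowest located minimum; the level and the medium stay the same throughout: B3LYP-D3(BJ)/def2-SVP, in the gas phase; two barriers that lie 1.0 kcal/mol or less apart count as too close to call; both kinds of energy are computed on one set of geometries, optimised at B3LYP-D3(BJ)/def2-SVP, with the harmonic frequencies from there; to get the zero-point-corrected energy, the harmonic vibrations' zero-point energy is added to the electronic energy.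

The methoxycarbonyl member comes to a barrier of 27.9 kcal/mol in electronic energy, the 1,3-dioxolan-2-yl member to one of 29.9 kcal/mol; the methoxycarbonyl member's is the lower by 2.0 kcal/mol.

The barriers in the zero-point-corrected energy are 25.1 kcal/mol for the methoxycarbonyl member and 26.9 kcal/mol for the 1,3-dioxolan-2-yl member; the gap is 1.8 kcal/mol, and the lower barrier is the methoxycarbonyl member's.

The change from electronic energy to the zero-point-corrected energy moves the methoxycarbonyl member's barrier by -2.8 kcal/mol and the 1,3-dioxolan-2-yl member's by -3.0 kcal/mol; the gap between the two, counted as the 1,3-dioxolan-2-yl member's barrier less the methoxycarbonyl member's, changes from +2.0 kcal/mol to +1.8 kcal/mol, by 0.2 kcal/mol.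

Over 345 counted pairs, made of 238 reactions of this class, a gap moves by 0.1 kcal/mol in the median where a barrier moves by 2.8 kcal/mol (sizes alone), and by 0.2 kcal/mol or less in eight pairs of ten; 196 of the pairs have a gap that is called in electronic energy: in the zero-point-corrected energy the order is kept in 191 of these, turned round in none and too close to call in 5; the count takes in this pair too.

If a further pair of this class is in question, take the gap in electronic energy as the estimate of the gap in the zero-point-corrected energy, usually to within 0.2 kcal/mol; against a gap's 0.1 kcal/mol, a barrier's own median move is 2.8 kcal/mol: twice as much or more; the 0.2 kcal/mol comes from the spread of the gaps' moves and says nothing of the error of the harmonic treatment.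

This pair's gap moves by 0.2 kcal/mol, within the allowance of 0.2 kcal/mol; the pair's order holds: the methoxycarbonyl member has the lower barrier in electronic energy and in the zero-point-corrected energy.

How often such an estimate holds was counted on some computed cases of the class; for further cases it may hold less often.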